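Note to self, starting from the drawing: in `c1ccc([C:9](=[O:4])[N-:1][N+:8]#[C:6]c2ccccn2)cc1>>c1ccc(-[c:9]2[o:4][c:6](-c3ccccn3)[n:8][n:1]2)cc1` the left side has a phenyl group on C9 and a pyridine ring on C6, attached through the ring carbon next to the pyridine nitrogen. As drawn, from left to right, this step is a ring closure of an N-acyl nitrile imine to a 1,3,4-oxadiazole. The reactant is neutral overall but carries two formal charges: N1 is negative and N8 is positive. C9 is a carbonyl carbon. It holds O4 by a double bond, and the phenyl group and N1 by single bonds. N1 is bonded onward to N8, and N8 is joined to C6 by a triple bond. C6 has two neighbours, N8 and the pyridine ring, and bears no hydrogen; C9 bears none either. Reading along the chain, the atoms run O4, C9, N1, N8, C6, so O4 and C6 are its two ends. Those two ends are where the one new bond appears: C6-O4 forms. Nothing breaks as drawn. The other three changes are changes of multiplicity in bonds that stay in place. N1-C9 rises to a double bond. C9-O4 drops to a single bond. C6-N8, triple on the left, is a double bond in a Kekulé drawing of the right side. The product has a new five-membered ring made of two carbons, two nitrogens and one oxygen. In it O4 bridges C9 and C6, C9 keeps the phenyl group, C6 keeps the pyridine ring, and both formal charges are gone. Counted from the reactant at its lowest located minimum: electronic energies, gas phase, geometries from B3LYP-D3(BJ)/def2-SVP throughout. This step's barrier is 6.8 kcal/mol at B3LYP-D3(BJ)/def2-SVP and 6.8 kcal/mol at B3LYP-D3(BJ)/def2-TZVP: it moves by 0.0 kcal/mol. Its class, 97 steps computed alike, has a median of -0.2 kcal/mol for that change, with eight of ten from -0.9 kcal/mol to -0.1 kcal/mol: this step lies over the upper end of that span. The class's median move, -0.2 kcal/mol, is small: what counts on a next step of this class computed alike is the allowance: the barrier at B3LYP-D3(BJ)/def2-SVP with the median added came within 0.7 kcal/mol of the barrier at B3LYP-D3(BJ)/def2-TZVP in eight of ten or more of these steps. On this step itself 6.8 kcal/mol with the median added gives 6.6 kcal/mol, 0.2 kcal/mol from the 6.8 kcal/mol at B3LYP-D3(BJ)/def2-TZVP: within that allowance; the allowance is the longer of the span's two sides, so a step beyond the span's nearer end can still lie within the allowance; with nothing added the two barriers lie 0.0 kcal/mol apart; this step is one of the 97 steps counted.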